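What could the forecaster see, and what not? It could see the two drawn structures, the list of bonds that change, the level and the medium. It saw no number of the calculation. I start from the same place.

The reactant is `C[C:5]1=[N:3][C:7](C)=[CH:1][CH:6]1C`. It is a ring of five atoms: C5, N3, C7, C1 and C6. C5 and C7 each carry a methyl group, and C6 does too. The product is `C[C-:5]=[N+:3]=[C:7](C)/[CH:1]=[CH:6]/C`, an open chain. One bond of the ring must go: C6-C5 breaks. In the drawn product C5 bears a formal negative charge and N3 a formal positive one. I note that and move on.

Now the forecast. The forecaster reasoned that this step is the reverse of a ring closure of a dipole onto a pendant double bond. It thought such closures are usually easy. The opening should therefore climb the whole reaction energy plus an intrinsic barrier on top. The forecaster argued that a charge-separated chain with nothing around it to stabilize it would be costly to make. It reasoned that the methyl groups and the conjugation of the new double bond would give some energy back. The forecaster concluded that trading a carbon-carbon single bond and an imine for a charged cumulene would still be expensive, and it guessed the barrier from that. The forecaster inferred that the transition state should look like the product because the step would be so endothermic. The breaking bond should then be stretched beyond a normal single bond at the saddle point.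

Next, the geometry. The calculation gives C6-C5 measuring 1.52 Å at the reactant end of the path. At the top of the path it gives C6-C5 measuring 2.44 Å at the transition state. The saddle point has a single imaginary frequency of 307i cm-1. As for the course of the path, along the path the bonds change in one stage.

How far has the bond gone by then? A word on the quantities before I use them: the bond orders are of Wiberg's kind, in the IAO basis and the charges are IAO charges, at B3LYP-D3(BJ)/def2-SVP. The calculation gives a C6-C5 bond order of 0.31 at the transition state, and C6-C5 has covered 75% of the way to its product bond order. Around the ring it gives a C6-C1 bond order of 1.54, a C7-C1 bond order of 1.33 and a C7-N3 bond order of 1.37.

Then the charges on the two ends of the breaking bond. For C5 the calculation gives a charge of 0.18 e on C5 at the reactant end of the path and a charge of 0.02 e on C5 at the transition state. For C6 it gives a charge of -0.13 e on C6 at the reactant end of the path and a charge of -0.14 e on C6 at the transition state.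

Now I need energies. The convention comes with them: what follows is electronic energy at ωB97M-V/def2-TZVP on geometries from B3LYP-D3(BJ)/def2-SVP in the gas phase wherever nothing else is named, with each barrier counted from the minimum at the reactant end of the path. The calculation gives a reaction energy of 51.3 kcal/mol in electronic energy between the minima at the two ends of the path at ωB97M-V/def2-TZVP//B3LYP-D3(BJ)/def2-SVP in the gas phase. For the climb it gives a barrier of 60.7 kcal/mol in electronic energy above the minimum at the reactant end of the path at ωB97M-V/def2-TZVP//B3LYP-D3(BJ)/def2-SVP in the gas phase.

I go through the items one at a time. On the place of the saddle point: the blind forecast that the transition state would be late holds: the saddle point is late. On the length of the breaking bond: the blind forecast of 2.20 Å for C6-C5 at the transition state came out 0.24 Å too short. On the barrier: the blind forecast of 42.0 kcal/mol for the barrier in electronic energy above the minimum at the reactant end of the path at ωB97M-V/def2-TZVP//B3LYP-D3(BJ)/def2-SVP in the gas phase came out 18.7 kcal/mol too low.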